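Reacting atoms and what sits on them, noted for later: `CC(=O)[CH:6]=[N+:9]=[N-:2].C/[N:8]=[CH:5]/CCC#N>>CC(=O)[C@@H:6]1[N:9]=[N:2][N:8](C)[C@H:5]1CCC#N`. As drawn, from left to right, this step is a 1,3-dipolar cycloaddition of a diazo compound to an imine.

The diazo compound, `CC(=O)[CH:6]=[N+:9]=[N-:2]`, has its reacting chain in C6, N9 and N2. C6 carries one hydrogen and an acetyl group, which puts a carbonyl carbon directly on a reacting atom. N9, in the middle, is drawn with the formal plus charge, and N2, at the end, with the formal minus charge. The imine, `C/[N:8]=[CH:5]/CCC#N`, has its reacting pair in the carbon-nitrogen double bond C5-N8. N8 carries a methyl group. C5 carries one hydrogen and a chain of two methylene carbons that ends in a cyano group. As drawn, that cyano group takes no part in the bond changes.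

Now pair up the ends: C6 goes with C5, and N2 goes with N8. Two bonds form, C6-C5 and N2-N8. C6-N9, drawn double in the diazo compound, drops to a single bond. C5-N8 drops to a single bond too. N9-N2 is drawn as a double bond on both sides of the arrow.

The product, `CC(=O)[C@@H:6]1[N:9]=[N:2][N:8](C)[C@H:5]1CCC#N`, is a neutral five-membered ring of two carbons and three nitrogens, with the formal charges gone. N2 now bears N8, and C6 now bears C5. C6 and C5 are each drawn as a stereocentre, with the acetyl group on C6 and the cyano-tipped chain on C5, and N8 is a ring nitrogen with its methyl group.

The geometries come from B3LYP-D3(BJ)/def2-SVP; the barriers, electronic energies in the gas phase, count from the separated molecules. The barrier of this step: 21.1 kcal/mol at B3LYP-D3(BJ)/def2-SVP; 24.0 kcal/mol at B3LYP-D3(BJ)/def2-TZVP; the move, +2.9 kcal/mol. In its class, 54 steps computed alike, the same change comes to +3.3 kcal/mol in the median and to between +2.3 kcal/mol and +4.9 kcal/mol in eight of ten: this step lies inside that span. Add the class's median to a barrier at B3LYP-D3(BJ)/def2-SVP: in eight of ten or more of these steps the sum lay within 1.6 kcal/mol of the barrier at B3LYP-D3(BJ)/def2-TZVP; on a next step of the class allow for as much. For this step the sum is 24.4 kcal/mol and the barrier at B3LYP-D3(BJ)/def2-TZVP 24.0 kcal/mol: 0.4 kcal/mol apart, within the allowance; taken as it is, the barrier at B3LYP-D3(BJ)/def2-SVP misses that at B3LYP-D3(BJ)/def2-TZVP by 2.9 kcal/mol; this step is itself among the 54 steps counted.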